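Which bonds are made and broken in `C[C:9](=[S:2])[O:8][c:3]1cccc(-c2ccccc2)c1>>C[C:9]([S:2][c:3]1cccc(-c2ccccc2)c1)=[O:8]`, and where does this step stand in its class?

C3-S2 forms and C3-O8 breaks. As drawn, from left to right, this step is a 1,3 shift of an aryl group from oxygen to sulfur in O-aryl thiono compounds.

The molecule on the left is an aryl thiono ester of acetic acid, with the aryl group on oxygen. Its reacting atoms lie in a chain of four: C3 is bonded to O8, O8 to C9, and C9 to S2 through a double bond. C9 also carries a methyl group, which gives it three neighbours: the methyl carbon, O8 and S2. S2 is a terminal atom on this side, bonded to C9 alone.

C3 is a carbon of a six-membered benzene ring. It bears no hydrogen, and each of its two ring neighbours bears one. A phenyl group stands on the ring in the meta relation to C3, with a single ring carbon between C3 and the carbon that carries the phenyl group. That phenyl group is an unsubstituted benzene ring, joined through one carbon-carbon single bond.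

The molecule on the right is an isomer of the one on the left: an aryl thioester of acetic acid, with the aryl group on sulfur. S2 is the bridging atom here, bonded to both C3 and C9, and O8 is the terminal atom, bonded to C9 alone. O8-C9 rises to a double bond, and C9-S2 drops to a single bond.

The geometries come from B3LYP-D3(BJ)/def2-SVP and stay the same at both levels; the energies are electronic, in the gas phase; reaction energies are differences between the reactant and the product, each at its lowest located minimum. For this step the calculation gives a reaction energy of -11.2 kcal/mol at B3LYP-D3(BJ)/def2-SVP and of -12.3 kcal/mol at ωB97M-V/def2-TZVP; that is a shift of -1.1 kcal/mol. For this class (253 counted steps), the median shift is -1.4 kcal/mol, with eight of ten between -1.9 kcal/mol and -1.0 kcal/mol; this step is among those counted and lies inside that span. On a further step of the class, the reaction energy at ωB97M-V/def2-TZVP is estimated as the one at B3LYP-D3(BJ)/def2-SVP less 1.4 kcal/mol, give or take 0.5 kcal/mol, that span's farthest reach from its median; it is the shift's spread that the margin measures: how near either level comes to the true value is another matter. On this step: -11.2 kcal/mol less 1.4 kcal/mol gives -12.6 kcal/mol, where ωB97M-V/def2-TZVP gives -12.3 kcal/mol; the two values lie 0.3 kcal/mol apart, inside the margin; without the median shift the two values lie 1.1 kcal/mol apart.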